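Looking at `CC/[CH:8]=[C:3](\C)[C:2](=[OH+])[CH:5]=[CH2:4]>>CC[C@@H:8]1[CH2:4][CH+:5][C:2](O)=[C:3]1C`, which bonds have to be made and broken, and what should I allow for in its barrier?

Take the bonds by their labels. C4-C8 is the one new bond to be made, and no bond breaks outright. C4-C5 drops to a single bond, and C3-C8 drops to a single bond as well.

The step drawn here, read from left to right, is a Nazarov cyclisation.

Now look at the molecule on the left. It is a cation: a ketone protonated on its oxygen, with the formal positive charge drawn on that oxygen, which is doubly bonded to C2. C2 carries two alkene arms. In one arm, C5 bears one hydrogen and C4 is a plain methylene end with two hydrogens. In the other arm, C3 bears a methyl group, and C8 bears one hydrogen and an ethyl group. Read along the carbon chain, the atoms run C4, C5, C2, C3, C8, and the two ends of that chain, C4 and C8, are the atoms that have to meet.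

The molecule on the right is also a cation, and what is new in it is a ring of five carbons, closed by the bond between those two chain ends. C8 is now a ring carbon and a stereocentre, with the configuration as drawn, and it keeps its ethyl group. The formal positive charge now stands on C5. C2 bears a hydroxyl group, and a carbon-carbon double bond joins it to C3, which keeps its methyl group.

Barriers from the reactant at its lowest located minimum, in electronic energy, in the gas phase, on geometries optimised at B3LYP-D3(BJ)/def2-SVP. 14.2 kcal/mol at B3LYP-D3(BJ)/def2-SVP, 13.3 kcal/mol at ωB97M-V/def2-TZVP: this step's barrier moves by -0.9 kcal/mol between the two. The class's own record, 130 steps computed alike: a median move of -1.2 kcal/mol, eight of ten from -3.5 kcal/mol to +0.6 kcal/mol: this step lies inside that span. Add the class's median to a barrier at B3LYP-D3(BJ)/def2-SVP: in eight of ten or more of these steps the sum lay within 2.3 kcal/mol of the barrier at ωB97M-V/def2-TZVP; on a next step of the class allow for as much. This step's own sum, 13.0 kcal/mol, misses its barrier at ωB97M-V/def2-TZVP by 0.3 kcal/mol: within the allowance; without the median added the miss is 0.9 kcal/mol; this step is itself among the 130 steps counted.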